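`Fc1cc(F)cc(/[N:3]=[CH:8]/[C:1](C(F)(F)F)=[N+:4]=[N-:5])c1`

One group is exchanged between the two structures: the substituent on N3 is a 3,5-difluorophenyl ring in one member and an isopropyl group in the other. Nothing else in the molecule differs. The 3,5-difluorophenyl member reacts as `Fc1cc(F)cc(/[N:3]=[CH:8]/[C:1](C(F)(F)F)=[N+:4]=[N-:5])c1>>Fc1cc(F)cc(-[n:3]2[n:5][n:4][c:1](C(F)(F)F)[cH:8]2)c1`, and the isopropyl member goes from `CC(C)/[N:3]=[CH:8]/[C:1](C(F)(F)F)=[N+:4]=[N-:5]` to `CC(C)[n:3]1[cH:8][c:1](C(F)(F)F)[n:4][n:5]1`.

Read the drawing atom by atom. N3 is doubly bonded to C8, C8 is joined to C1, and C1 carries the trifluoromethyl group and the chain of N4 and N5, with a formal charge on each of these two nitrogens. N5 is the terminal atom of that chain. N3-N5 is the one bond drawn as forming, and none is drawn as breaking. The drawn product holds a five-membered ring of three nitrogens and two carbons. The varied group sits directly on N3, an atom that gains a bond in this step.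

That placing leaves three questions open. How high is the barrier with each group on N3? How far has the new bond come at each transition state? Where does each path end?

The barrier comes up now, and with it the convention for the energies: the level is ωB97M-V/def2-TZVP//B3LYP-D3(BJ)/def2-SVP in the gas phase, the energies are given in electronic energy and a barrier is counted from the minimum at the reactant end of the path, unless something else is named. For the exchange of the group, going from the 3,5-difluorophenyl member to the isopropyl member lowers the barrier in electronic energy above the minimum at the reactant end of the path at ωB97M-V/def2-TZVP//B3LYP-D3(BJ)/def2-SVP in the gas phase by 1.3 kcal/mol, from 8.8 kcal/mol to 7.5 kcal/mol.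

Now the transition states. The bond to ask about is N3-N5, which ends on the atom carrying the varied group. How far has it come in each member? Throughout, the bond orders are of Wiberg's kind, in the IAO basis, at B3LYP-D3(BJ)/def2-SVP. Set side by side, the share of its change in bond order that N3-N5 has made at the transition state of the 3,5-difluorophenyl member, 20%, and that at the transition state of the isopropyl member, 17%, are about the same. As for the position of the saddle point along the path, the transition state is early in both members.

Where does each path end? The reaction energy in electronic energy between the minima at the two ends of the path at ωB97M-V/def2-TZVP//B3LYP-D3(BJ)/def2-SVP in the gas phase for the 3,5-difluorophenyl member, -22.6 kcal/mol, is higher than that for the isopropyl member, -29.7 kcal/mol.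

A second pair of barriers stands beside these. The 3,5-difluorophenyl member has a barrier for the 3,5-difluorophenyl member of 6.2 kcal/mol in electronic energy above the minimum at the reactant end of the path at B3LYP-D3(BJ)/def2-SVP in the gas phase. The isopropyl member has a barrier for the isopropyl member of 5.2 kcal/mol in electronic energy above the minimum at the reactant end of the path at B3LYP-D3(BJ)/def2-SVP in the gas phase.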